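How far has each of the four forming and breaking bonds come at the saddle point when `CC(=O)OC(C)(O)C(C)O` gives up an aldehyde fragment and closes a small ring? The labelled reaction is `C[C:5](O[C:1](C)(O)[CH:6](C)[OH:9])=[O:7]>>C[C:5]1([OH:7])O[C:1]1(C)O.C[CH:6]=[O:9]`. In the reactant, C1 carries a methyl group, a hydroxyl group, the ester oxygen and C6. C6 in turn bears a methyl group, a hydrogen atom and the hydroxyl oxygen O9, to which H9 is attached. On the other side of the ester oxygen stands C5, with its own methyl group and the carbonyl oxygen O7.

The product side holds two molecules, `C[C:5]1([OH:7])O[C:1]1(C)O` and `C[CH:6]=[O:9]`. Setting the two sides next to each other gives the list of changes. C1-C5 forms, and with the ester oxygen that bridges both carbons a small ring closes in the product. C1-C6 breaks, which sets the aldehyde fragment apart. O9-H9 breaks and O7-H9 forms, so the hydrogen atom changes from one oxygen to the other. C6-O9 rises to a double bond, and C5-O7 drops to a single bond. The six reacting atoms C1, C5, O7, H9, O9 and C6 form a ring at the transition state.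

Two questions arise from this list. How long are the four bonds at the saddle point? Do the carbon-carbon changes and the hydrogen transfer stand equally far along there?

For the geometry the calculation gives C1-C5 at 1.79 Å and O7-H9 at 1.31 Å and C1-C6 at 2.37 Å and O9-H9 at 1.12 Å at the transition state. Lengths of different kinds of bond are awkward to compare directly, and bond orders serve here; the bond orders are of Wiberg's kind, in the IAO basis and the charges are IAO charges, at B3LYP-D3(BJ)/def2-SVP on the data set's geometries. On the carbon skeleton, C1-C6 stands at 69% of its change in bond order at the transition state, and C1-C5 stands at 53% of its change in bond order. On the hydrogen atom, O9-H9 stands at 35% of its change in bond order, and O7-H9 stands at 35% of its change in bond order. Within the transfer, at the transition state, O9-H9 and O7-H9 are about equally far along. Between skeleton and transfer, C1-C6 is further along than O9-H9 at the transition state, and at the transition state, C1-C5 is further along than O7-H9. The two carbon-oxygen bonds that change their order show a C6-O9 bond order of 1.40 at the transition state and a C5-O7 bond order of 1.36. Which side does the saddle point look like? By the calculation, on average the four forming and breaking bonds stand at 48% of their change in bond order, and the saddle point is central.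

What remains is the cost of the step. For all that comes next, energies are given in electronic energy at B3LYP-D3/TZVP in the gas phase, unless something else is named, and a barrier is counted from the reactant as the data set optimised it on its own. The saddle point and the energies, at B3LYP-D3/TZVP, come from the RGD1 data set, which assigned the saddle point to this reaction with a trained classifier and reports no path followed from it at a DFT level; ours, on the data set's geometries, are the bond orders and charges, at B3LYP-D3(BJ)/def2-SVP. The calculation gives a barrier in electronic energy at B3LYP-D3/TZVP in the gas phase (above the reactant as the data set optimised it on its own) that comes to 73.1 kcal/mol. How do the two sides compare? The calculation gives a reaction energy of 43.3 kcal/mol in electronic energy at B3LYP-D3/TZVP in the gas phase (between the molecules of the two sides, each as the data set optimised it on its own). For the way back, the calculation gives a reverse barrier of 29.7 kcal/mol in electronic energy at B3LYP-D3/TZVP in the gas phase (above the separate products, each as the data set optimised it on its own).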